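Student: What does the transition state of this ring contraction look like, and how high does it sit?

The forecaster thought at once of a carbon walking across a three-carbon unit. Let me lay out the structures, so that you can see what it had before it. The reactant `[H]/N=[C:2]1\O[CH:5]=[C:3](N)[CH2:6]1` is a five-membered ring. In it C2 carries the exocyclic imine nitrogen and is bonded to the ring oxygen and to the methylene carbon C6. C6 is bonded to C3, which carries the amino group, and C3 is joined by a double bond to C5, the carbon next to the oxygen. The product `[H]/N=[C:2]1\O[CH:5]1[C:3](N)=[CH2:6]` has a three-membered ring made of C2, the oxygen and C5. To get there C2-C5 forms and C6-C2 breaks. C6-C3 rises to a double bond, and C3-C5 drops to a single bond.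

Now the reasoning from the structures alone. The forecaster reasoned that a shift of this kind is poorly matched in orbital terms and should carry a large barrier. It thought that the substituents would soften this. In the forecaster's view C2 should be an electrophilic carbon through its place between the imine nitrogen and the oxygen. C5 was thought to be made nucleophilic by the amino group on C3. The forecaster expected this pairing to let the new bond begin with push-pull character and to bring the barrier down. Against that, the forecaster judged the small ring of the product to be costly, and it expected the reaction to be markedly uphill. From there the forecaster concluded that the transition state should lie toward the product side. It pictured the forming bond as already fairly short, and it expected the breaking bond to be substantially stretched.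

Let us go through the geometry. At the saddle point the reacting atoms C2, C5, C3 and C6 form a ring of four atoms. The optimised structure has C2-C5 measuring 1.72 Å at the transition state. The forecast of 1.90 Å for C2-C5 was 0.18 Å too long. For reference, the same contact ends as C2-C5 measuring 1.44 Å at the product end of the path. The bond that is given up starts with C6-C2 measuring 1.52 Å at the reactant end of the path, and the saddle point shows C6-C2 measuring 2.09 Å at the transition state. On that length, the forecast of 2.15 Å for C6-C2 was 0.06 Å too long, which counts as a hit.

The next question is how far each bond has come. A word on definitions: charges are IAO charges and bond orders are Wiberg bond orders in the IAO basis, at B3LYP-D3(BJ)/def2-SVP. In these terms C2-C5 stands at 58% of its change in bond order at the transition state, and C6-C2 stands at 57% of its change in bond order. The calculation also finds a synchronicity of 0.99 at the transition state. The motion across the saddle point is marked by a single imaginary frequency of 747i cm-1. As to where the saddle point lies along the path, the blind forecast that the transition state would be late does not hold: the saddle point is central.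

That leaves the energies, and they need a convention: energies are given in electronic energy at ωB97M-V/def2-TZVP//B3LYP-D3(BJ)/def2-SVP in the gas phase, unless something else is named, and a barrier is counted from the minimum at the reactant end of the path. Between the two rings the calculation gives a reaction energy of 30.6 kcal/mol in electronic energy between the minima at the two ends of the path at ωB97M-V/def2-TZVP//B3LYP-D3(BJ)/def2-SVP in the gas phase. The climb to the saddle point comes out as a barrier of 84.2 kcal/mol in electronic energy above the minimum at the reactant end of the path at ωB97M-V/def2-TZVP//B3LYP-D3(BJ)/def2-SVP in the gas phase. The blind forecast of 47.0 kcal/mol for the barrier in electronic energy above the minimum at the reactant end of the path at ωB97M-V/def2-TZVP//B3LYP-D3(BJ)/def2-SVP in the gas phase was 37.2 kcal/mol too low.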